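Start with the groups on and next to the reacting atoms, as they stand in the drawing: `COc1ccc([C:7]#[N+:6][CH2-:1])cc1.C[Se][CH:9]=[CH2:8]>>COc1ccc([C:7]2=[N:6][CH2:1][C@H:9]([Se]C)[CH2:8]2)cc1`. The step drawn here, read from left to right, is a 1,3-dipolar cycloaddition of a nitrile ylide to an alkene. On the left are two separate molecules. One is a three-atom chain, C7, N6 and C1, with a para-methoxyphenyl ring on C7, a formal plus charge on N6 and a formal minus charge on C1, which is a methylene end. The other is methyl vinyl selenide: C8 is its unsubstituted methylene end, and C9 carries the methylseleno group and one hydrogen. On the right is one molecule, a cyclic imine whose five-membered ring holds one nitrogen. Two bonds are new, both between carbons. C7-C8 forms between the aryl-bearing carbon of the chain and the methylene end of the alkene. C1-C9 forms between the methylene end of the chain and the selenium-bearing carbon. Nothing is cut outright: what is gone is multiple bonding. C8-C9 drops to a single bond. The triple bond between the aryl-bearing carbon and the nitrogen of the chain is drawn as a double bond on the right, and both formal charges are gone. C9 is drawn on the right as a stereocentre with one defined configuration. Throughout this class two molecules become one; the two reaction energies told here are taken between the separate, relaxed molecules of the two sides, as the product side's energy less the reactant side's; a single level serves throughout, B3LYP-D3(BJ)/def2-SVP in the gas phase, for geometries and harmonic frequencies too; 298.15 K, every species an ideal gas at 1 atm. The electronic reaction energy of this step, -72.3 kcal/mol, becomes -52.6 kcal/mol in free energy: the correction amounts to +19.7 kcal/mol. +15.3 kcal/mol is the entropy term by itself: two freely moving molecules have become one, which trades translation and rotation for vibration; beside the entropy term stands +4.4 kcal/mol of zero-point energy and thermal enthalpy. Class aside, over 22,021 computed steps in which two molecules become one, none larger than 28 non-hydrogen atoms, +18.1 kcal/mol is the median correction, and from +16.1 kcal/mol to +19.7 kcal/mol lie four in five; without a class to go by, the estimate is the electronic reaction energy plus 18.1 kcal/mol, give or take 2.0 kcal/mol. That count is mostly of cycloadditions, though, and a whole class of any kind can lie outside its margin, often at about 15 kcal/mol. The 262 steps counted for this class have their median correction at +19.4 kcal/mol, and four in five of the corrections lie between +18.3 kcal/mol and +20.3 kcal/mol; this step lies inside that range. The class's rule gives a further step's reaction energy in free energy as its electronic reaction energy plus 19.4 kcal/mol, give or take 1.1 kcal/mol, as far as that range reaches from the median; the margins told here describe the correction's spread, not the reaction energy's accuracy. Worked on this step, the rule by the count of molecules gives -54.2 kcal/mol; computed: -52.6 kcal/mol; 1.6 kcal/mol apart, inside the count's margin of 2.0 kcal/mol. The class's rule on this step: -72.3 kcal/mol plus 19.4 kcal/mol gives -52.9 kcal/mol, 0.3 kcal/mol from the computed -52.6 kcal/mol, inside the class's margin of 1.1 kcal/mol; of the two the class's rule lands nearer.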